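`CC(C)C/[C:1](=[CH:8]/[O:2][C:3](C)=O)[C:6](C)=[O:7]>>CC(C)C/[C:1]([CH:8]=[O:2])=[C:6](\C)[O:7][C:3](C)=O`

`C[C:3](=O)[O:2]/[CH:8]=[C:1](/[N+](=O)[O-])[C:6](C)=[O:7]>>C[C:3](=O)[O:7]/[C:6](C)=[C:1](/[N+](=O)[O-])[CH:8]=[O:2]`

Read from left to right, both reactions drawn here are of one class: each is a 1,5-shift of an acyl group between the two oxygens of an enol ester of a 1,3-dicarbonyl compound.

The isobutyl member and the nitro member share one frame: C1 is bonded to C8, which bears one hydrogen, and to C6, which bears a methyl group. In each reactant a double bond joins C1 to C8, and C8 carries O2. O2 in turn carries the acetyl group through its carbonyl carbon C3, and C6 is a ketone carbon with O7 as its oxygen. In both members the O7-C3 bond forms and the O2-C3 bond breaks, which hands the acetyl group from O2 to O7. In the same step C8-O2 rises to a double bond, C6-C1 rises to a double bond, O7-C6 drops to a single bond and C1-C8 drops to a single bond. The one group that is changed stands on C1: an isobutyl group in the isobutyl member, a nitro group in the nitro member. C1 is an end of neither the forming nor the breaking bond; it stands two bonds from O2 and two bonds from O7. Each product is again an enol ester, an isomer of its reactant: O7 on C6 holds the acetyl group, and C8 with O2 is an aldehyde group on C1.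

Every barrier below is an electronic energy at B3LYP-D3(BJ)/def2-SVP; both media use one set of geometries, optimised in the gas phase; for either member a barrier is the height above the reactant at its lowest located minimum; no lower barrier is named where the two lie within 1.0 kcal/mol. The barriers in the gas phase are 16.6 kcal/mol for the isobutyl member and 10.0 kcal/mol for the nitro member, a gap of 6.6 kcal/mol with the nitro member as the lower. For the isobutyl member the barrier in a conductor-like polarizable continuum model of toluene is 16.9 kcal/mol, for the nitro member it is 11.1 kcal/mol: the two lie 5.8 kcal/mol apart, and the nitro member has the lower barrier. From the gas phase to the conductor-like model of toluene the isobutyl member's barrier moves by +0.3 kcal/mol and the nitro member's by +1.1 kcal/mol; the gap, the nitro member's barrier less the isobutyl member's, goes from -6.6 kcal/mol to -5.8 kcal/mol: a move of 0.8 kcal/mol. Over 311 counted pairs, made of 235 reactions of this class, a barrier's move has a median size of 0.3 kcal/mol, a gap's move one of 0.2 kcal/mol, and eight of ten gaps move by no more than 0.5 kcal/mol; where the gap is called in the gas phase, in 175 pairs, the order holds in the conductor-like model of toluene in 158, turns in none and is too close to call in 17; this pair is one of those counted. Where a further pair of the class comes in, the estimate of the gap in the conductor-like model of toluene is the gap in the gas phase, to within 0.5 kcal/mol in eight cases of ten; against a gap's 0.2 kcal/mol, a barrier's own median move is 0.3 kcal/mol: more, but not twice as much; none of these numbers says how accurate the continuum model is. With 0.8 kcal/mol, the move of this pair's gap lies beyond the allowance of 0.5 kcal/mol; the pair's order holds: the nitro member has the lower barrier in the gas phase and in the conductor-like model of toluene.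

How often such an estimate holds was counted on some computed cases of the class; for further cases it may hold less often.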